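Question: from the structures alone, how high is the barrier when `CC#N` adds to `[H]/N=C\C(O)=N\[H]` to give `[H]\N=C/C(/N=C(/C)O)=N/[H]`, what does the transition state look like, and what does the calculation give?

The forecaster thought at once of the small ring that the reacting atoms must make. As drawn, the labelled reaction is `C[C:1]#[N:3].[H]/N=C\[C:5](=N\[H])[OH:2]>>[H]\N=C/[C:5](=N/[H])/[N:3]=[C:1](/C)[OH:2]`. The hydroxyl oxygen O2 is bonded to C5 in the reactant and to C1 in the product. The nitrile nitrogen N3 has a new bond to C5 in the product. Two bonds form, C5-N3 and C1-O2, and one bond breaks, C5-O2. The reacting atoms C5, O2, C1 and N3 form a ring of four atoms at the transition state.

The forecaster reasoned that such a four-centre arrangement would be electronically unfavourable. It reasoned that the nitrile would have to bend away from linearity. The forecaster pictured the hydroxyl oxygen bridging two carbon atoms while keeping its hydrogen, which it thought would give the oxygen an oxonium-like character. The bond from C5 to the oxygen was thought to be a strong one, and the forecaster assumed that conjugation with the imine reinforces it. Some help was expected from the lone pair of N3 attacking C5. On balance the forecaster expected a high barrier.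

On the position of the transition state, the forecaster argued from the energy balance. It reasoned that the product would trade the triple bond of the nitrile for a double bond and new single bonds, so it expected a reaction energy close to neutral or mildly negative. With that balance and a high barrier the forecaster concluded that the transition state should be central.

On the geometry, the forecaster pictured the oxygen between the two carbon atoms, and it expected both of its bonds to be stretched beyond a normal single bond. The breaking bond was expected to be clearly elongated, since the forecaster thought that attack by N3 would have pyramidalised C5. The forming bond to C1 was expected to be the longer of the two. The forecaster judged that both values should suit the tight ring that the short nitrile bond would impose.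

The RGD1 data set gives the saddle point and the energies: electronic energies at B3LYP-D3/TZVP in the gas phase, each side as the set optimised it, each molecule on its own. Ours, on the set's geometries, are the bond orders (Wiberg, IAO basis) and the IAO charges, at B3LYP-D3(BJ)/def2-SVP. The set assigned the saddle point to this reaction with a trained classifier, and it reports no path followed from it at a DFT level.

The geometry of the ring comes before the energies. For the forming bond to oxygen the optimised saddle point has a C1-O2 distance of 1.86 Å at the transition state. On this length, the forecast of 1.85 Å for C1-O2 was 0.01 Å too short, which counts as a hit. The breaking bond shows a C5-O2 distance of 1.90 Å. Here the forecast of 1.75 Å for C5-O2 was 0.15 Å too short, which counts as a hit. Side by side, C1-O2 at the transition state, 1.86 Å, is shorter than C5-O2, 1.90 Å. The third side of the ring is the new bond to nitrogen, with a C5-N3 distance of 1.93 Å at the transition state.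

The bond orders say how far each bond has changed. For the breaking bond, C5-O2 has made 61% of its change in bond order. For the two forming bonds, C5-N3 has made 35% of its change in bond order, and C1-O2 has made 37% of its change in bond order. The nitrile bond itself keeps a bond order of 2.37 for C1-N3. On average the three forming and breaking bonds stand at 44% of their change in bond order. Regarding the place of the saddle point between the two sides: the blind forecast that the transition state would be central holds: the saddle point is central.

Now the energies. The balance between the two sides is a reaction energy of -5.8 kcal/mol. The back reaction faces a reverse barrier above the product that comes to 70.3 kcal/mol. In the forward direction the calculation finds a 64.5 kcal/mol barrier above the separate reactants. The blind forecast of 62.0 kcal/mol for the barrier was 2.5 kcal/mol too low.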